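Study note, reacting atoms first: a dimethylamino nitrogen on one end of a short chain, a methyl-bearing alkene carbon on the other, an amino group in between: `[H]/N=[C:9](\[C:8](N)=[CH:4]/C)[N:3](C)C>>[H]/N=[C:9]1\[C-:8](N)[C@@H:4](C)[N+:3]1(C)C`. A class here gathers steps in which the same bonds change; in this step a carbon-nitrogen bond forms and a carbon-carbon double bond becomes a single bond; its fellow members are steps that start from one molecule, from a public data set, recomputed here. For the class it counts which bonds change and which of them share an atom, nothing else in the molecule; no member has more than 10 non-hydrogen atoms. C4 is the carbon at the methyl end of the double bond, and it carries one hydrogen besides the methyl group. C8, the other carbon of that double bond, carries the amino group and links on to C9. C9 holds three things: N3, C8 and a doubly bonded nitrogen that has its own hydrogen. N3 carries two methyl groups and sits on C9. Read along the chain, N3, C9, C8 and C4 stand in a row, with N3 and C4 at the two ends. The reactant is open-chain and neutral as drawn. In the step N3-C4 forms and closes a ring between those two ends, and C8-C4 drops to a single bond. The product's new features are that ring and two formal charges. N3 now bears a formal plus charge on four carbons. C8 bears a formal minus charge next to its amino group, and C4 is drawn as a stereocentre holding N3, C8, its hydrogen and its methyl group. In this class one molecule passes through the saddle point; its barriers here are measured from the minimum at the reactant end of the path, at B3LYP-D3(BJ)/def2-SVP, gas phase, on that level's own geometries and harmonic frequencies. The energy that vibrations keep at absolute zero, the zero-point energy, differs between starting point and saddle point: that difference is added to the electronic barrier. With zero-point energy the barrier of this step reads 61.9 kcal/mol, in electronic energy 63.7 kcal/mol: they differ by the correction, -1.8 kcal/mol. 77 steps of the class are counted: their median correction is -2.0 kcal/mol, and four of five run from -2.7 kcal/mol to -1.3 kcal/mol; this step's correction lies inside that range. For a further step of the class: its electronic barrier less 2.0 kcal/mol, margin 0.7 kcal/mol: enough in at least four of five counted steps. The rule's answer for this step is 61.7 kcal/mol, the calculated barrier 61.9 kcal/mol; they part by 0.2 kcal/mol: inside the margin.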